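`CC[C:8](/[CH:7]=[N:5]/c1ccc(C(=O)OC)cc1)=[N+:3]=[N-:2]`

Which bonds have to be made and broken among N5, N2, N3, C7 and C8? The step as drawn is `CC[C:8](/[CH:7]=[N:5]/c1ccc(C(=O)OC)cc1)=[N+:3]=[N-:2]>>CC[c:8]1[cH:7][n:5](-c2ccc(C(=O)OC)cc2)[n:2][n:3]1`.

The step drawn here, read from left to right, is a ring closure of an alpha-diazoimine to a 1,2,3-triazole.

What is the molecule on the left? It is an open chain with two formal charges. C8 carries the diazo group, in which N3 is the inner nitrogen, formally positive, and N2 is the outer nitrogen, formally negative. C8 is joined by a single bond to C7, the carbon of an imine, and C7 is joined by a double bond to N5, the imine nitrogen.

What is the molecule on the right? It is a triazole, drawn with no formal charge on any atom. Its ring has five members. Starting at C8, the ring passes through C7, N5, N2 and N3, and N3 is bonded back to C8.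

Which bond is new? N5-N2 forms, and this bond closes the ring.

Which bond is gone? None: the drawing loses no connection between two atoms. Written with alternating single and double bonds, the ring has a different pattern from the chain: C7-C8 rises to a double bond, and N5-C7 and C8-N3 each drop to a single bond. The two formal charges on N3 and N2 are gone.

What sits at the reacting atoms? C8 bears an ethyl group and C7 one hydrogen. N5 bears a benzene ring with a methyl ester group in the para position. N2 and N3 bear no substituent.

Geometries, harmonic frequencies and energies are all computed at B3LYP-D3(BJ)/def2-SVP in the gas phase; the class is one in which one molecule becomes another; each reaction energy is the difference between the minima at the two ends of the path: what the product side has, less what the reactant side has; each species counts as an ideal gas at 1 atm, 298.15 K; what is called the entropy term is minus the temperature times the change of entropy: plus where entropy is lost, minus where it is gained. In electronic energy the reaction energy is -19.8 kcal/mol, in free energy -16.1 kcal/mol: this step's correction comes to +3.7 kcal/mol. This correction is made of +1.3 kcal/mol in zero-point energy and thermal enthalpy and +2.4 kcal/mol in the entropy term. Over all 676 computed steps in which one molecule becomes another, whatever their class, none larger than 25 non-hydrogen atoms, +0.7 kcal/mol is the median correction, and from -1.7 kcal/mol to +3.7 kcal/mol lie four in five; for any such step of a class not counted here the rule by the count of molecules lets the electronic reaction energy stand as the estimate; margin 3.7 kcal/mol. For the 39 steps counted in this class alone the correction has a median of +3.4 kcal/mol and spans +2.9 kcal/mol to +3.9 kcal/mol in four cases of five; this step lies inside that range. Knowing the class sharpens the estimate: add 3.4 kcal/mol to the electronic reaction energy of a further step to reach the one in free energy, margin 0.5 kcal/mol, and at least four in five of the counted corrections lie that near the median; both margins are on the correction between the two kinds of energy, neither on the level's own error. This step by the count of molecules: -19.8 kcal/mol unchanged, against -16.1 kcal/mol from the calculation, a gap of 3.7 kcal/mol, inside the count's margin of 3.7 kcal/mol. Worked with the class's median, -19.8 kcal/mol plus 3.4 kcal/mol comes to -16.4 kcal/mol, which lies 0.3 kcal/mol from the computed -16.1 kcal/mol, inside the class's margin of 0.5 kcal/mol; here the class's rule comes nearer.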